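The pair to keep straight: `Br[C:8]#[N+:5][O-:7].CC[C:9](C)=[S:3]>>CC[C@:9]1(C)[O:7][N:5]=[C:8](Br)[S:3]1` and `[CH:8]#[N+:5][O-:7].CC[C:9](C)=[S:3]>>CC[C@@:9]1(C)[O:7][N:5]=[CH:8][S:3]1`. One class holds both reactions shown: taken from left to right as drawn, either one is a 1,3-dipolar cycloaddition of a nitrile oxide to a thiocarbonyl group.

One change between the two: C8 carries a bromine atom in the bromo member and a hydrogen atom in the hydrogen member. Left-hand side, both members: two separate molecules. One is the nitrile oxide, with C8 triple-bonded to N5, N5 bonded to O7, a formal plus charge on N5 and a formal minus charge on O7. The other is the thiocarbonyl compound, with C9 double-bonded to S3. Right-hand side: one neutral molecule, a five-membered ring running S3, C8, N5, O7, C9. New on the right are C8-S3 and O7-C9, the two bonds that form. Nothing between two atoms is gone outright, but C8-N5 is a double bond there, and S3-C9 drops to a single bond. The changed group sits directly on C8, an atom whose bonds change, on both sides: at the end of the nitrile oxide on the left, in the ring between S3 and N5 on the right.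

Neither the kind of energy nor the level changes: each number is an electronic reaction energy at B3LYP-D3(BJ)/def2-SVP; one definition serves both members: right-hand side less left-hand side, taken between the separate, relaxed molecules of the two sides; in the solvent model no structure is relaxed again: reactants and products stand as optimised in the gas phase; which member has the lower, that is the more negative, reaction energy is said only for differences above 1.0 kcal/mol. The reaction energies in the gas phase are -47.8 kcal/mol (the bromo member) and -42.2 kcal/mol (the hydrogen member): a difference of 5.6 kcal/mol, and the bromo member lies lower. Taken in a conductor-like polarizable continuum model of toluene, the reaction energy is -46.7 kcal/mol in the bromo member's case and -41.0 kcal/mol in the hydrogen member's, so that the bromo member lies 5.7 kcal/mol lower. Subtracting the bromo member's reaction energy from the hydrogen member's gives the energy of a formal exchange: the hydrogen member's reaction forwards, the bromo member's backwards. On going from the gas phase to the conductor-like model of toluene the reaction energy of the bromo member shifts by +1.1 kcal/mol, the one of the hydrogen member by +1.2 kcal/mol; the difference between the two changes by 0.1 kcal/mol, from +5.6 kcal/mol to +5.7 kcal/mol. For 83 counted pairs from 59 reactions of the class, by size, reaction energies shift by 1.0 kcal/mol in the median and differences change by 0.1 kcal/mol; eight in ten differences change by no more than 0.5 kcal/mol; for the 55 pairs that can be ranked in the gas phase, the ranking in the conductor-like model of toluene is the same in 53, reversed in none and too close to call in 2; this pair is one of the pairs counted for the class. Given a further pair from this class, no correction is applied: the difference in the gas phase is taken over in the conductor-like model of toluene, and eight times out of ten that misses by 0.5 kcal/mol or less; the ranking is kept in 53 of 55 ranked pairs; for a single reaction energy the median shift is 1.0 kcal/mol: at least twice a difference's 0.1 kcal/mol; whether the continuum model is right in itself, these counts do not say. In this pair the difference changes by 0.1 kcal/mol, within the rule's 0.5 kcal/mol; and the bromo member keeps the lower reaction energy from the gas phase to the conductor-like model of toluene.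

How often such an estimate holds was counted on some computed cases of the class; for further cases it may hold less often.

With the geometries unchanged, a better level, ωB97M-V/def2-TZVP, gives gas-phase reaction energies of -55.3 kcal/mol for the bromo member and -48.3 kcal/mol for the hydrogen member.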